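Cyano groups sit on three of the four carbons that take up new bonds in `N#C/[CH:7]=[CH:2]\[CH:4]=[CH2:9].N#C[C:3]#[C:1]C#N>>N#C[C@@H:7]1[CH:2]=[CH:4][CH2:9][C:3](C#N)=[C:1]1C#N`: C7, C3 and C1, while the fourth, C9, is a methylene end. As drawn, from left to right, this step is a Diels-Alder reaction with an alkyne as the dienophile. The diene `[CH2:9]=[CH:4]/[CH:2]=[CH:7]\C#N` is an open chain of four carbons, C7, C2, C4 and C9, with double bonds at C2-C7 and C9-C4 joined through the single bond C4-C2; C7 carries one hydrogen beside its cyano group. The alkyne `N#C[C:3]#[C:1]C#N` has its triple bond between C3 and C1, and each of these carbons carries a cyano group and no hydrogen. The product `N#C[C:3]1=[C:1](C#N)[C@H:7](C#N)[CH:2]=[CH:4][CH2:9]1` is a single ring of six carbons. Its new bonds are C9-C3 and C7-C1. C9-C4 drops to a single bond, C2-C7 drops to a single bond, C4-C2 rises to a double bond, and the triple bond C3-C1 drops to a double bond. On the product side C9 is a ring methylene carrying two hydrogens, and C7 is a stereocentre carrying a hydrogen, a cyano group, C2 and C1. The geometries come from B3LYP-D3(BJ)/def2-SVP and stay the same at both levels; electronic energies in the gas phase are used throughout; reaction energies are differences between the separate, relaxed molecules of the two sides. For this step the calculation gives a reaction energy of -57.4 kcal/mol at M06-2X/def2-TZVP and of -61.7 kcal/mol at ωB97M-V/def2-TZVP; that is a shift of -4.3 kcal/mol. Over 121 counted steps of this class, the shift has its median at -4.1 kcal/mol; -5.1 kcal/mol to -3.3 kcal/mol holds eight of ten; this step, one of those counted, lies inside that span. On a further step of the class, the class's rule gives that step's reaction energy at ωB97M-V/def2-TZVP as the one at M06-2X/def2-TZVP less 4.1 kcal/mol, allowing 1.0 kcal/mol (how far that span reaches from its median); the margin tells how well the one level can stand in for the other in this class, not how accurate either is. Applied to this step, the rule turns -57.4 kcal/mol into -61.5 kcal/mol (less 4.1 kcal/mol); the value computed at ωB97M-V/def2-TZVP is -61.7 kcal/mol; the two values lie 0.2 kcal/mol apart, inside the margin.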